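In `O=[c:7]1[o:1][c:5](-c2ccccc2)[n:4][n:2]1-c1ccco1>>O=[C:7]=[O:1].c1ccc([C:5]#[N+:4][N-:2]c2ccco2)cc1`, which bonds have to break, and between which labelled atoms?

Two bonds break, C5-O1 and N2-C7, and both belong to the ring on the left. As drawn, from left to right, this step is a loss of carbon dioxide from a 1,3,4-oxadiazol-2(3H)-one to a nitrile imine.

The left side, `O=[c:7]1[o:1][c:5](-c2ccccc2)[n:4][n:2]1-c1ccco1`, is built on a five-membered ring and carries no formal charges. Going round that ring, the atoms are C7, O1, C5, N4 and N2, and N2 is bonded back to C7. C7 is a carbonyl carbon: it carries the oxygen outside the ring and has O1 and N2 as its ring neighbours. C5 lies between O1 and N4 and bears a phenyl group. N2 lies between N4 and C7 and bears a furyl group, joined through the furan carbon next to the furan oxygen.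

The right side holds two molecules, and neither contains a bond between atoms that are unbonded on the left. One is carbon dioxide, `O=[C:7]=[O:1]`, made up of C7, its carbonyl oxygen and O1. In it, C7-O1 rises to a double bond, and C7 has oxygen neighbours alone. The other is the nitrile imine `[C:5](#[N+:4][N-:2]c1ccco1)c1ccccc1`, an open chain that runs from C5 through N4 to N2. C5 has N4 and the phenyl group as its neighbours, and N2 has N4 and the furyl group. C5-N4 rises to a triple bond. N4 bears a formal positive charge and N2 a formal negative charge.

The comparison is of electronic energies in the gas phase; each reaction energy is taken between the separate, relaxed molecules of the two sides; one set of geometries, optimised at B3LYP-D3(BJ)/def2-SVP, serves both levels. From B3LYP-D3(BJ)/def2-SVP to B3LYP-D3(BJ)/def2-TZVP this step's reaction energy goes from 39.2 kcal/mol to 32.0 kcal/mol: a shift of -7.2 kcal/mol. For this class (111 counted steps), the shift has a median of -7.5 kcal/mol, eight of ten from -7.9 kcal/mol to -6.9 kcal/mol; this step, one of those counted, lies inside that span. For a further step in this class, the class's rule gives that step's reaction energy at B3LYP-D3(BJ)/def2-TZVP as the one at B3LYP-D3(BJ)/def2-SVP less 7.5 kcal/mol, give or take 0.6 kcal/mol, as far as that span reaches from the median; such a margin covers the move from one level to the other and says nothing of the error left at the second. For this step the rule yields 39.2 kcal/mol less 7.5 kcal/mol, that is 31.7 kcal/mol, against 32.0 kcal/mol at B3LYP-D3(BJ)/def2-TZVP, a gap of 0.3 kcal/mol, inside the margin. With the geometries unchanged, a better level, ωB97M-V/def2-TZVP, gives this step a reaction energy of +44.6 kcal/mol.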